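What the forecaster could see were the drawn structures, the two bonds that change and the question asked; what it could not see was any number from a calculation. The step as drawn is `c1(cccc(c1Cl)O)C[N:2](CC1(CCCC1)c1ccccc1F)C.c1([CH2:3][Br:8])ccc(F)cc1>>C[N@@+:2](Cc1cccc(O)c1Cl)(CC1(c2ccccc2F)CCCC1)[CH2:3]c1ccc(F)cc1.[Br-:8]`. The step is a substitution of halide by a tertiary amine. N2 bears a methyl group, a benzyl arm with a chlorine and a hydroxyl group on its ring, and a methylene linked to a cyclopentane ring that also carries a fluorophenyl group. C3 is the methylene carbon of the fluorobenzyl bromide, and Br8 is attached to it. N2-C3 forms and C3-Br8 breaks, leaving a formal positive charge on N2 and a bromide anion.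

The forecaster reasoned that two neutral partners becoming a separated ion pair would make the step costly. It reasoned that the adjacent ring at C3 and a good leaving group would help. The forecaster argued that the arm bearing the cyclopentane ring and the chlorinated benzyl arm would hinder approach and raise the barrier somewhat. It thought the chlorinated arm would also slightly reduce the donor power of N2. The forecaster thought the hydroxyl group might reach the departing bromide and lower the barrier a little. From these effects the forecaster inferred a single figure for the barrier. The forecaster pictured C3-Br8 strongly stretched at the transition state, with bromide departing. It expected the hindrance around N2 to keep N2-C3 slightly long.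

The neural network potential OrbMol v2 produced the structures and energies. Gas-phase electronic energy is meant, counted from the two partners' complex, unless noted. For this step the computation returns a 29.1 kcal/mol barrier. The blind guess of 18.0 kcal/mol for the barrier was 11.1 kcal/mol too low. The path was traced from a single initial conformer.

The saddle point itself comes next. The charges and the Wiberg bond orders stem from GFN2-xTB. The computed structure shows an N2-C3 bond order of 0.33 at the saddle and a C3-Br8 bond order of 0.46.

For the new bond, the product side has an N2-C3 separation of 1.53 Å at the path's end. The saddle point has an N2-C3 separation of 2.04 Å at the saddle point. The guess of 2.10 Å for N2-C3 proved 0.06 Å too long.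

For the bond to bromine, the reactant side has C3-Br8 measuring 1.96 Å at the path's start. The saddle point has a C3-Br8 separation of 2.58 Å at the saddle. The guess of 2.50 Å for C3-Br8 proved 0.08 Å too short. The potential was built to copy ωB97M-V/def2-TZVPD.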